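A: How high is the barrier of this step, `Cc1nc(cc2c1nc(-c1ccncc1)n[n:5]2)C.C=C[CH2:4][Br:1]>>[CH2:4]([n+:5]1c2c(nc(-c3ccncc3)n1)c(C)nc(C)c2)C=C.[Br-:1]`?

B: Begin with the bonds: N5-C4 forms and C4-Br1 breaks. In the substrate N5 is a ring nitrogen that bears no substituent, and in the allyl bromide C4 is the methylene carbon that carries Br1. In the product N5 carries C4 and a formal positive charge, and Br1 stands alone as bromide. The drawing shows an SN2 attack on an alkyl halide by the ring nitrogen of a pyridine-type heteroarene.

Your question opens up others. When somebody quotes the barrier, which kind of energy is meant? From what zero is it counted? One saddle point can carry several numbers, each of them correct.

To begin, fix the convention: gas-phase electronic energy is meant, measured from the separate molecules, if nothing else is said. Behind the geometries and energies stands the neural network potential OrbMol v2. For this step the computation yields a barrier of 30.3 kcal/mol, in electronic energy, above the separated molecules. One starting conformer lies behind the barrier.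

Now change the kind of energy. What becomes of that figure in free energy? The treatment of low modes after Grimme gives each vibration an entropy between that of a harmonic oscillator and that of a free rotor, closer to the rotor the softer the vibration, while zero-point energy and enthalpy stay harmonic. Free energy (low modes treated after Grimme, 298 K, 1 atm) in place of electronic energy raises the barrier measured from the isolated molecules by 14.1 kcal/mol. The same saddle point now carries a barrier of 44.4 kcal/mol, in free energy, above the separated molecules.

Now change the zero. What does this saddle point stand at when the two partners are counted as the pair they form? This zero yields a barrier of 36.3 kcal/mol, in electronic energy, above the complex of both partners. From the complex of both partners the electronic barrier is 6.0 kcal/mol higher than from the isolated molecules. Beside it, the free-energy count comes to a barrier of 37.6 kcal/mol, in free energy, above the complex of the two partners. The potential mimics ωB97M-V/def2-TZVPD.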